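`C1CC1[N+:4](=[CH2:2])[O-:5].c1cncc(C[C:8]#[CH:3])c1`

Five reacting atoms, C2, N4, O5, C8 and C3, make up the ring at the saddle point of the step `C1CC1[N+:4](=[CH2:2])[O-:5].c1cncc(C[C:8]#[CH:3])c1>>c1cncc(C[C:8]2=[CH:3][CH2:2][N:4](C3CC3)[O:5]2)c1`. The step drawn here, read from left to right, is a 1,3-dipolar cycloaddition of a nitrone to an alkyne.

The nitrone `[CH2:2]=[N+:4]([O-:5])C1CC1` brings three of these atoms: the methylene end C2, the nitrogen N4, which bears the cyclopropyl group and a formal positive charge, and the oxygen O5, which bears a formal negative charge. The alkyne `[CH:3]#[C:8]Cc1cccnc1` brings the other two: the terminal carbon C3, which carries a hydrogen, and the internal carbon C8, which carries a methylene linked to a pyridine ring. Two bonds form, C2-C3 and O5-C8. C2-N4 drops to a single bond, and C3-C8 drops to a double bond. In the product `[CH:3]1=[C:8](Cc2cccnc2)[O:5][N:4](C2CC2)[CH2:2]1` the five atoms are joined in a ring, N4 still bears the cyclopropyl group, and C8 still carries the pyridine side chain.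

The saddle point and the minima on both sides were optimised at B3LYP-D3(BJ)/def2-SVP, and every other level in this discussion is a single point on those geometries. How high does the saddle point stand at the level of the optimisation? What do the single points give for this one step? And how far does each of them lie from the first number? As a convention for this case, unless something else is named, barriers are counted from the separated molecules and given in electronic energy, in the gas phase, at B3LYP-D3(BJ)/def2-SVP. The optimised structures place the saddle point at a 4.8 kcal/mol barrier in electronic energy above the separated molecules at B3LYP-D3(BJ)/def2-SVP in the gas phase.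

The first single point on these structures comes to a 7.2 kcal/mol barrier in electronic energy above the separated molecules at ωB97X-D/def2-SVP//B3LYP-D3(BJ)/def2-SVP in the gas phase. The second changes the basis set and gives a 10.1 kcal/mol barrier in electronic energy above the separated molecules at ωB97X-D/6-311+G(d,p)//B3LYP-D3(BJ)/def2-SVP in the gas phase. The third changes both the functional and the basis set and gives a 10.1 kcal/mol barrier in electronic energy above the separated molecules at ωB97M-V/def2-TZVP//B3LYP-D3(BJ)/def2-SVP in the gas phase.

The other end of the step poses the same question: what separates the two reactants from the product? The optimised minima give a reaction energy of -53.3 kcal/mol in electronic energy between the separate, relaxed molecules of the two sides at B3LYP-D3(BJ)/def2-SVP in the gas phase. The first single point gives a reaction energy of -58.8 kcal/mol in electronic energy between the separate, relaxed molecules of the two sides at ωB97X-D/def2-SVP//B3LYP-D3(BJ)/def2-SVP in the gas phase. The second gives a reaction energy of -52.7 kcal/mol in electronic energy between the separate, relaxed molecules of the two sides at ωB97X-D/6-311+G(d,p)//B3LYP-D3(BJ)/def2-SVP in the gas phase. The third gives a reaction energy of -54.3 kcal/mol in electronic energy between the separate, relaxed molecules of the two sides at ωB97M-V/def2-TZVP//B3LYP-D3(BJ)/def2-SVP in the gas phase.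

There remain the shifts of the barrier against the level of the optimisation, taken in the same order of single points. For the first, going from B3LYP-D3(BJ)/def2-SVP to ωB97X-D/def2-SVP//B3LYP-D3(BJ)/def2-SVP, in electronic energy in the gas phase, raises the barrier, counted from the separated molecules, by 2.4 kcal/mol. For the second, going from B3LYP-D3(BJ)/def2-SVP to ωB97X-D/6-311+G(d,p)//B3LYP-D3(BJ)/def2-SVP, in electronic energy in the gas phase, raises the barrier, counted from the separated molecules, by 5.3 kcal/mol. And for the third, going from B3LYP-D3(BJ)/def2-SVP to ωB97M-V/def2-TZVP//B3LYP-D3(BJ)/def2-SVP, in electronic energy in the gas phase, raises the barrier, counted from the separated molecules, by 5.3 kcal/mol.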